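`[CH3:7][OH:3].C[C:8](C)=[N:5]c1cccnc1`

The bonds at stake are H7-C8 and H3-N5, which form, and H7-C7 and O3-H3, which break, in `[CH3:7][OH:3].C[C:8](C)=[N:5]c1cccnc1>>[CH2:7]=[O:3].C[CH:8](C)[NH:5]c1cccnc1`. As drawn, from left to right, this step is an uncatalysed transfer of two hydrogens from an alcohol to an imine. On the left stand two molecules. Methanol has C7 as its methyl carbon, with H7 among that carbon's three hydrogens, and O3 as its hydroxyl oxygen, which bears H3. The imine has C8 doubly bonded to N5; C8 bears two methyl groups, and N5 bears a pyridine ring, attached through the ring carbon meta to the ring nitrogen. C8 carries no hydrogen on the left side, and N5 carries none either. On the right stand two molecules as well. Formaldehyde holds C7 and O3, with two hydrogens on C7. The other product is an amine: C8 carries its two methyl groups and the former H7, and N5 carries the former H3 and the pyridine ring. H7 passes from C7 to C8, and H3 passes from O3 to N5. The two hydrogens leave bonded atoms of methanol and arrive at bonded atoms of the imine. C7-O3 rises to a double bond, and C8-N5 drops to a single bond. One set of geometries, optimised at B3LYP-D3(BJ)/def2-SVP, serves both levels; the energies are electronic, in the gas phase; by reaction energy is meant the difference between the separate, relaxed molecules of the two sides. This step's reaction energy reads -2.5 kcal/mol at B3LYP-D3(BJ)/def2-SVP and 1.0 kcal/mol at B3LYP-D3(BJ)/def2-TZVP; the shift is +3.5 kcal/mol; the two levels give the reaction energy opposite signs. In this class, with 168 steps counted, shifts run from +1.2 kcal/mol to +3.2 kcal/mol in eight cases of ten, with a median of +2.1 kcal/mol; among those counted, this step lies over that span. For a further step of this class, the class's rule gives its reaction energy at B3LYP-D3(BJ)/def2-TZVP as the one at B3LYP-D3(BJ)/def2-SVP plus 2.1 kcal/mol, with a margin of 1.1 kcal/mol, as far as that span reaches from the median; that margin is on the change of level alone. On this step: -2.5 kcal/mol plus 2.1 kcal/mol gives -0.4 kcal/mol; the calculation at B3LYP-D3(BJ)/def2-TZVP has 1.0 kcal/mol; the difference, 1.4 kcal/mol, is outside the margin.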